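Start with what sits on the reacting atoms in `C[N+:3](=[CH2:9])[N-:4]C(=O)C(F)(F)F.Br[C:2]#[CH:8]>>C[N:3]1[CH2:9][C:2](Br)=[CH:8][N:4]1C(=O)C(F)(F)F`: a methyl group on N3, a trifluoroacetyl group on N4, bromine on C2, one hydrogen on C8 and two hydrogens on C9. As drawn, from left to right, this step is a 1,3-dipolar cycloaddition of an azomethine imine to an alkyne. The azomethine imine `[CH2:9]=[N+:3](C)[N-:4]C(=O)C(F)(F)F` offers three reacting atoms in a chain: C9 is double-bonded to N3, which carries the formal positive charge, and N3 is single-bonded to N4, which carries the formal negative charge. The alkyne `[CH:8]#[C:2]Br` has its triple bond between C2 and C8, and C8 is the terminal carbon. C9-C2 forms, joining the methylene end to the carbon that bears bromine. N4-C8 forms, joining the acylated nitrogen to the carbon that bears hydrogen. In the same step, C9-N3 drops to a single bond and C2-C8 drops to a double bond. The product `C[N:3]1[CH2:9][C:2](Br)=[CH:8][N:4]1C(=O)C(F)(F)F` is a five-membered ring of N3, C9, C2, C8 and N4, and it carries no formal charges.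

The zero of every barrier is the separated molecules; every barrier here is an electronic energy at B3LYP-D3(BJ)/def2-SVP; the structures are the gas-phase ones throughout, and a solvent model is laid on them in single-point calculations. For this step the calculation gives a barrier of 6.4 kcal/mol in the gas phase and of 8.6 kcal/mol in a conductor-like polarizable continuum model of toluene, and the shift is +2.2 kcal/mol. Across the 187 steps counted in this class, the shift of the barrier has +1.7 kcal/mol as its median and +1.0 kcal/mol to +3.0 kcal/mol as the span of eight in ten; this step is one of the counted; it lies within that span. With a further step of the class in view, the barrier in the gas phase plus 1.7 kcal/mol serves as the estimate of the one in the conductor-like model of toluene; that estimate has a margin of 1.3 kcal/mol, the farthest that the span runs from its median; the margin tells how well the one medium's barrier can stand in for the other's, nothing on the continuum model's accuracy; at 1.3 kcal/mol the margin is over half of the median's 1.7 kcal/mol: the rule says which way the barrier shifts rather than how far. On the present step 6.4 kcal/mol plus 1.7 kcal/mol comes out at 8.1 kcal/mol; the barrier computed in the conductor-like model of toluene is 8.6 kcal/mol; the two lie 0.5 kcal/mol apart, inside the margin; without the 1.7 kcal/mol of the rule the gap is 2.2 kcal/mol.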